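`C[C:6](=[O:1])[N:3](C)[Si:4](C)(C)c1ccoc1`

The reacting atoms form a short chain, O1, C6, N3 and Si4, and the groups on it can be read off the drawing: C6 bears a methyl group, N3 bears a methyl group, and Si4 bears two methyl groups and a furan ring. The reaction as drawn is `C[C:6](=[O:1])[N:3](C)[Si:4](C)(C)c1ccoc1>>C/[C:6]([O:1][Si:4](C)(C)c1ccoc1)=[N:3]\C`. As drawn, from left to right, this step is a 1,3-shift of a silyl group from nitrogen to oxygen. The reactant is a tertiary amide of acetic acid with silicon on its nitrogen. C6 is double-bonded to O1 and single-bonded to N3, and O1 has no other bond. N3 has three substituents, namely C6, its methyl group and Si4, and it carries no hydrogen. Si4 has four substituents: N3, the two methyl groups and the furan ring. The furan is a five-membered ring of four carbons and one oxygen, and it is attached to Si4 through a ring carbon that has no bond to the ring oxygen. That ring oxygen is a different atom from O1. Along the chain, Si4 stands three bonds from O1. Neither structure carries a formal charge. Four bonds change in the step. Si4-N3 breaks and Si4-O1 forms, so silicon still has four substituents, with oxygen in place of nitrogen. N3-C6 rises to a double bond, and C6-O1 drops to a single bond. The bonds within the furan ring and those from Si4 to its carbon substituents are the same on both sides. The product is a silyl imidate: O1 now bears C6 and Si4, and N3 bears only C6 and its methyl group. The geometries come from B3LYP-D3(BJ)/def2-SVP; the barriers, electronic energies in the gas phase, count from the reactant at its lowest located minimum. This step's barrier is 18.3 kcal/mol at B3LYP-D3(BJ)/def2-SVP and 15.7 kcal/mol at ωB97M-V/def2-TZVP: it moves by -2.6 kcal/mol. Of its class 77 steps are computed alike: for them that move has a median of -2.1 kcal/mol, and eight of ten lie between -3.8 kcal/mol and -1.5 kcal/mol: this step lies inside that span. The barrier at B3LYP-D3(BJ)/def2-SVP with the class's median added came within 1.7 kcal/mol of the barrier at ωB97M-V/def2-TZVP in eight of ten or more of these steps: allow for as much on a next step of the class. On this step itself 18.3 kcal/mol with the median added gives 16.2 kcal/mol, 0.5 kcal/mol from the 15.7 kcal/mol at ωB97M-V/def2-TZVP: within that allowance.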